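`[Cl:3][C:8][Cl:5].C[C:9](C)=[CH:7]C(=O)C(F)(F)F`

On the alkene, C9 carries two methyl groups, while C7 carries one hydrogen and a ketone carbonyl whose other partner is a trifluoromethyl group; the carbene carbon C8 carries the two chlorines, Cl3 and Cl5, and nothing else. The reaction as drawn is `[Cl:3][C:8][Cl:5].C[C:9](C)=[CH:7]C(=O)C(F)(F)F>>C[C:9]1(C)[C@@:8]([Cl:3])([Cl:5])[C@H:7]1C(=O)C(F)(F)F`. The step drawn here, read from left to right, is an addition of a singlet carbene to an alkene (cyclopropanation). The left side holds two molecules. One is dichlorocarbene, a neutral carbon with two bonded atoms and no hydrogen. The other is an open-chain trifluoromethyl ketone whose carbon-carbon double bond, C9-C7, stands directly next to the carbonyl carbon. The right side holds one molecule, a dichlorocyclopropane with the trifluoromethyl ketone as its side chain. Its ring has three carbons. On the product side, C8-C9 and C8-C7 are the new bonds, and C9-C7 drops to a single bond. The drawing shows no bond that breaks. C8 has four bonded atoms in place of two, and C9 and C7 each have four in place of three. Of the ring carbons, C7 alone bears four different partners: its hydrogen, the carbonyl carbon, C8 and C9. The product is drawn with one configuration at that centre.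

All energies are electronic energies in the gas phase; reaction energies are differences between the separate, relaxed molecules of the two sides; the geometries come from B3LYP-D3(BJ)/def2-SVP and stay the same at both levels. At M06-2X/def2-TZVP this step's reaction energy is -65.2 kcal/mol; at ωB97M-V/def2-TZVP it is -63.1 kcal/mol: the reaction energy shifts by +2.1 kcal/mol. In this class, with 134 steps counted, the same change of level shifts the reaction energy by +2.9 kcal/mol in the median, by +2.3 kcal/mol to +3.4 kcal/mol in eight of ten; this step, one of those counted, lies under that span. Given a further step of the class, the class's rule gives its reaction energy at ωB97M-V/def2-TZVP as the one at M06-2X/def2-TZVP plus 2.9 kcal/mol, give or take 0.6 kcal/mol (how far the span above reaches from its median); the margin is on the shift between the two levels alone, not on how accurate either level is. On this step: -65.2 kcal/mol plus 2.9 kcal/mol gives -62.3 kcal/mol; at ωB97M-V/def2-TZVP the calculation gives -63.1 kcal/mol; the difference, 0.8 kcal/mol, is outside the margin.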